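`[CH:4]#[N+:7][NH-:9].Clc1cccc(C[C:6]#[CH:1])c1`

I have to make C4-C6 and N9-C1 in `[CH:4]#[N+:7][NH-:9].Clc1cccc(C[C:6]#[CH:1])c1>>Clc1cccc(C[c:6]2[cH:4][n:7][nH:9][cH:1]2)c1`. Nothing is drawn as breaking. C4 carries a hydrogen and is triply bonded to N7, and N7 is joined to N9, which bears a hydrogen of its own. In the alkyne, C1 is the terminal carbon and C6 bears the methylene group of the chlorobenzyl unit. C6-C1 is drawn triple there, and in the product it lies in a five-membered ring with C4, N7 and N9.

The step drawn here, read from left to right, is a 1,3-dipolar cycloaddition of a nitrile imine to an alkyne.

At the saddle point the reacting atoms form a ring of five atoms. I take that saddle point and the minima on both sides as optimised at B3LYP-D3(BJ)/def2-SVP. Every other level here is a single point on those geometries. Two questions are open. How high is the saddle point? How far does that number differ from level to level?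

I fix the convention now: unless something else is named, barriers are counted from the separated molecules and given in electronic energy, in the gas phase, at B3LYP-D3(BJ)/def2-SVP. I start with a barrier of 5.7 kcal/mol above the separated molecules, in electronic energy at B3LYP-D3(BJ)/def2-SVP in the gas phase. For the whole step I have a reaction energy that comes to -109.2 kcal/mol between the separate, relaxed molecules of the two sides, in electronic energy at B3LYP-D3(BJ)/def2-SVP in the gas phase.

Now I keep the functional and change the basis set. This single point gives a barrier of 7.8 kcal/mol above the separated molecules, in electronic energy at B3LYP-D3(BJ)/def2-TZVP//B3LYP-D3(BJ)/def2-SVP in the gas phase. The whole step stands at a reaction energy that comes to -101.2 kcal/mol between the separate, relaxed molecules of the two sides, in electronic energy at B3LYP-D3(BJ)/def2-TZVP//B3LYP-D3(BJ)/def2-SVP in the gas phase. With B3LYP-D3(BJ)/def2-SVP as the reference, B3LYP-D3(BJ)/def2-TZVP//B3LYP-D3(BJ)/def2-SVP gives a barrier, counted from the separated molecules, that is 2.1 kcal/mol higher, in electronic energy in the gas phase.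

Next I keep that basis set and change the functional. Here I get a barrier of 6.8 kcal/mol above the separated molecules, in electronic energy at PBE0-D3(BJ)/def2-TZVP//B3LYP-D3(BJ)/def2-SVP in the gas phase. The whole step stands at a reaction energy that comes to -113.4 kcal/mol between the separate, relaxed molecules of the two sides, in electronic energy at PBE0-D3(BJ)/def2-TZVP//B3LYP-D3(BJ)/def2-SVP in the gas phase.

Then I return to the basis set of the geometry and change the functional once more. This single point gives a barrier of 8.4 kcal/mol above the separated molecules, in electronic energy at ωB97X-D/def2-SVP//B3LYP-D3(BJ)/def2-SVP in the gas phase. For the whole step I have a reaction energy that comes to -117.9 kcal/mol between the separate, relaxed molecules of the two sides, in electronic energy at ωB97X-D/def2-SVP//B3LYP-D3(BJ)/def2-SVP in the gas phase. With B3LYP-D3(BJ)/def2-SVP as the reference, ωB97X-D/def2-SVP//B3LYP-D3(BJ)/def2-SVP gives a barrier, counted from the separated molecules, that is 2.7 kcal/mol higher, in electronic energy in the gas phase.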